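`O=C/[CH:1]=[CH:7]/[CH2:2][SiH3:4]`

The bond Si4-C1 has to be made and the bond Si4-C2 has to be broken, while C2-C7 rises to a double bond and C7-C1 drops to a single bond, all in the same step. The reaction as drawn is `O=C/[CH:1]=[CH:7]/[CH2:2][SiH3:4]>>O=C[C@@H:1]([CH:7]=[CH2:2])[SiH3:4]`. The starting material, `O=C/C=C/C[SiH3]`, is an unsaturated aldehyde with an open chain of four carbons; its labelled form is `O=C/[CH:1]=[CH:7]/[CH2:2][SiH3:4]`. The unlabelled carbon at one end of the chain is the formyl carbon, double-bonded to oxygen and carrying one hydrogen. C1 is bonded to this formyl carbon, carries one hydrogen and is double-bonded to C7. C7 carries one hydrogen and is bonded to C2. C2 is a methylene carbon at the other end of the chain, and it bears the silicon atom. Si4 carries three hydrogens, and C2 is its only carbon neighbour. The double bond of the starting material is drawn trans, with the formyl group on C1 and the methylene carbon C2 on C7 standing on opposite sides. The molecule has no ring and no formal charge. Across the three-carbon unit C1, C7, C2, the silyl group passes from one end to the other, and the formyl group stays on C1. The product, `C=C[C@@H]([SiH3])C=O`, is an isomer of the starting material, with the labelled form `O=C[C@@H:1]([CH:7]=[CH2:2])[SiH3:4]`. In it, C1 is a saturated carbon bearing four different groups: one hydrogen, the formyl group, the silyl group with its three hydrogens, and a vinyl group made up of C7 and C2. C2 is now the terminal methylene of that vinyl group, with two hydrogens. C7 keeps its one hydrogen. The product is drawn with one defined configuration at C1. The carbon-oxygen double bond of the formyl group is drawn the same on both sides of the reaction.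

This reaction's class has a card, which rests on 33 reactions of our own computing; each is, as drawn, a 1,3-silyl shift of an allylsilane, and has a path that joins its two ends; all of them start from an (E)- or (Z)-3-substituted allylsilane with three hydrogens on silicon, an (E)-3-substituted allyldimethylsilane, or an (E)-crotylsilane with two hydrogens and an aryl or tert-butyl group on silicon; the same holds of this reaction, which is not one of them. A barrier counts from the minimum at the reactant end of the path; all energies are electronic, at ωB97M-V/def2-TZVP//B3LYP-D3(BJ)/def2-SVP in the gas phase. On the card the middle eight tenths of the barriers run from 45.4 kcal/mol to 49.9 kcal/mol, around a median of 47.1 kcal/mol: that median is the estimate for this reaction. Tried on its own members, each left out in turn, the median of the others misses the calculated barrier by 1.8 kcal/mol on the mean; 76% of these estimates lie within two kcal/mol. Calculated, this reaction's barrier is 41.3 kcal/mol. This barrier lies under the lower end of the span in which eight of ten of the card's barriers lie. At 5.8 kcal/mol too high, the estimate's miss is larger than the card's mean error of 1.8 kcal/mol. At the saddle point, Si4-C1 measures 2.29 Å to 2.40 Å in eight of ten of the card's reactions; the estimate, their median, is 2.36 Å, the calculated length 2.37 Å, 0.01 Å apart; Si4-C2 measures 2.33 Å to 2.49 Å in eight of ten of the card's reactions; the estimate, their median, is 2.37 Å, the calculated length 2.46 Å, 0.09 Å apart. Judged by how far the bond changes have come, the transition state is central.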